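`C[C:7]#[N+:1][CH2-:4].COC(=O)C[C:2](C)=[CH2:6]>>COC(=O)C[C@@:2]1(C)[C:7](C)=[N:1][CH2:4][CH2:6]1`

`C[C:7]#[N+:1][CH2-:4].CCC[C:2](C)=[CH2:6]>>CCC[C@@:2]1(C)[C:7](C)=[N:1][CH2:4][CH2:6]1`

One class holds both reactions shown: taken from left to right as drawn, either one is a 1,3-dipolar cycloaddition of a nitrile ylide to an alkene.

The (methoxycarbonyl)methyl member and the propyl member share one partner on the left-hand side: the nitrile ylide, with C4 as its methylene end, N1 in the middle and C7 as the carbon that carries a methyl group. The other molecule on the left is in each member an alkene, with a terminal methylene carbon, C6, double-bonded to C2, and a methyl group on C2. The right-hand side of each member is a single molecule. That molecule holds a five-membered ring with one nitrogen in it. The ring runs from C2 to C7, N1, C4, C6 and back to C2. Two bonds form in both members: C7-C2 and C4-C6. C2-C6 drops to a single bond. The carbon-nitrogen triple bond of the ylide is a double bond in the ring. The one changed group stands on C2: a methylene carrying a methyl ester in the (methoxycarbonyl)methyl member, a straight chain of three carbons in the propyl member. On the left-hand side C2 is an alkene carbon. On the right-hand side it is a ring carbon, and the changed group still sits directly on it, on an atom whose bonds change. In the (methoxycarbonyl)methyl member, that methylene separates the ester carbon from C2.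

Neither kind of energy has structures of its own: structures and harmonic frequencies are those of B3LYP-D3(BJ)/def2-SVP; a reaction energy is, for both members, the difference between the separate, relaxed molecules of the two sides, left-hand side subtracted from right-hand side; reaction energies are ranked with their signs, the more negative being the lower, and not ranked at 1.0 kcal/mol or less apart; the level B3LYP-D3(BJ)/def2-SVP and the gas phase are common to the four reaction energies; the conditions behind a free energy are an ideal gas at 1 atm for each molecule, and 298.15 K; both reactions join two molecules into one; the entropy lost with the free motion of two molecules enters only the free energy, with a plus sign. The reaction energies in electronic energy are -71.1 kcal/mol (the (methoxycarbonyl)methyl member) and -69.6 kcal/mol (the propyl member): a difference of 1.5 kcal/mol, and the (methoxycarbonyl)methyl member lies lower. The (methoxycarbonyl)methyl member has a reaction energy of -49.9 kcal/mol in free energy, the propyl member one of -49.6 kcal/mol; with a difference of 0.3 kcal/mol no lower member is named. The difference, the propyl member's reaction energy less the (methoxycarbonyl)methyl member's, is what a formal exchange would cost or give: the propyl member's reaction forwards together with the (methoxycarbonyl)methyl member's backwards. As the kind of energy changes, the (methoxycarbonyl)methyl member's reaction energy shifts by +21.2 kcal/mol, the propyl member's by +20.0 kcal/mol; the difference reads +1.5 kcal/mol in electronic energy and +0.3 kcal/mol in free energy and so changes by 1.2 kcal/mol. For this class the count runs over 328 pairs, which draw on 315 reactions: this change of the kind of energy shifts a reaction energy by 19.5 kcal/mol and the difference within a pair by 0.5 kcal/mol, median sizes; in eight pairs out of ten the difference changes by at most 0.9 kcal/mol; for the 225 pairs that can be ranked in electronic energy, the ranking in free energy is the same in 198, reversed in none and too close to call in 27; this pair is one of the pairs counted for the class. For one more pair from the class, take the difference in free energy to be its value in electronic energy: within 0.9 kcal/mol of that value eight times out of ten; the ranking is kept in 198 of 225 ranked pairs; single reaction energies are shifted at least twice as much, 19.5 kcal/mol against 0.5 kcal/mol in the median; whether the harmonic treatment is right in itself, these counts do not say. In this pair the difference changes by 1.2 kcal/mol, outside the rule's 0.9 kcal/mol; in electronic energy the lower reaction energy belongs to the (methoxycarbonyl)methyl member; in free energy the call is too close.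

How often such an estimate holds was counted on some computed cases of the class; for further cases it may hold less often.

With the geometries unchanged, a better level, ωB97M-V/def2-TZVP, gives electronic reaction energies of -77.1 kcal/mol for the (methoxycarbonyl)methyl member and -76.8 kcal/mol for the propyl member. By those values the two reaction energies are too close to rank.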